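`C[C@:8]1([CH:7]=O)[CH:6]=[CH:5][CH:2]=[C:9]1c1ccc(Cl)cc1`

Student: What happens when the formyl group of this cyclopentadiene moves from C8 to C6?

Tutor: Let us begin at the reactant end of the path, with the structures as drawn: `C[C@:8]1([CH:7]=O)[CH:6]=[CH:5][CH:2]=[C:9]1c1ccc(Cl)cc1>>C[C:8]1=[C:9](c2ccc(Cl)cc2)[CH:2]=[CH:5][C@@H:6]1[CH:7]=O`. On the left, the ring is a five-membered carbon ring, and its atoms run C8, C6, C5, C2 and C9, with C9 bonded back to C8. C8 is the one saturated ring atom. It carries a methyl group and the formyl group, whose carbon is C7. C6 carries a hydrogen, and C9 carries the para-chlorophenyl group. The ring double bonds lie between C6 and C5 and between C2 and C9. On the right, C6 carries the formyl group and a hydrogen, and C8 keeps the methyl group. The same five carbons form the ring there, and C9 keeps the para-chlorophenyl group.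

The step drawn here, read from left to right, is a [1,5]-sigmatropic shift of an acyl group around a cyclopentadiene ring.

Reading the two sides against each other, C7-C6 forms and C7-C8 breaks. The drawing also moves the ring double bonds: C8-C9 rises to a double bond and C5-C2 rises to a double bond, while C6-C5 drops to a single bond and C2-C9 drops to a single bond. What stays open is how these changes run along the path. Two conventions come in here. What follows is electronic energy at B3LYP-D3(BJ)/def2-SVP in the gas phase wherever nothing else is named, with each barrier counted from the minimum at the reactant end of the path. Bond orders are Wiberg bond orders in the IAO basis and charges are IAO charges.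

Start with C7 and its distances to C6 and C8. At 24% of the stretch of the path in which the bonds change the electronic energy at B3LYP-D3(BJ)/def2-SVP in the gas phase is 8.6 kcal/mol above the minimum at the reactant end of the path, with C7-C6 at 2.09 Å (bond order 0.17), C7-C8 at 1.63 Å (0.78).

Where does the transition state lie? The transition state lies at 41% of the stretch of the path in which the bonds change.

How far have the bonds come at that point? Judged by how far the bond changes have come, the transition state is central.

How high does it stand? The calculation gives a barrier of 15.3 kcal/mol in electronic energy above the minimum at the reactant end of the path at B3LYP-D3(BJ)/def2-SVP in the gas phase. Beside it stands a barrier of 15.3 kcal/mol in electronic energy above the minimum at the reactant end of the path at ωB97M-V/def2-TZVP//B3LYP-D3(BJ)/def2-SVP in the gas phase.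

Do C7-C8 and C7-C6 change together, or one after the other? Along the path C7-C8 and C7-C6 change together.

Now turn back to C7 and look again at C7-C6 and C7-C8. At 76% of the stretch of the path in which the bonds change the electronic energy at B3LYP-D3(BJ)/def2-SVP in the gas phase is 5.7 kcal/mol above the minimum at the reactant end of the path, with C7-C6 at 1.58 Å (bond order 0.86), C7-C8 at 2.21 Å (0.11). The point at 76% of that stretch is not the path's end: its energy stands 4.4 kcal/mol above the minimum at the product end of the path. Across the step, the calculation reports a reaction energy in electronic energy between the minima at the two ends of the path at B3LYP-D3(BJ)/def2-SVP in the gas phase that comes to 1.3 kcal/mol.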